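What the forecaster could see was the pair of drawn structures, the list of bonds that change, and the level and medium of the calculation; what it had before it held no geometry of the saddle point and no energy. The reactant is `N/C=C(/O)CC(=O)O` and the product is `C=C(O)C(N)C(=O)O`; with labels on the reacting atoms the step is `N/[CH:1]=[C:8](/O)[CH2:4][C:5](=O)O>>N[CH:1]([C:5](=O)O)[C:8](O)=[CH2:4]`. In the reactant the carboxyl carbon C5 is bonded to the methylene carbon C4, which is bonded to C8, the carbon that bears the hydroxyl group. C8 is drawn with a double bond to C1, and C1 bears the amino group. In the product C5 is bonded to C1. Between the two pictures C5-C1 forms and C4-C5 breaks. C4-C8 rises to a double bond and C8-C1 drops to a single bond. The four reacting atoms C1, C8, C4 and C5 form a ring at the transition state.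

The forecaster pictured the carboxyl group bridged between the two outer carbons of the three-carbon frame. It reasoned that the amino and hydroxyl groups push electron density into that frame, and that some ionic character would therefore ease the shift. The forecaster argued that the frame would nonetheless have to bend to let C5 reach both carbons at once, and that the conjugation of the reactant would be disrupted. From these two costs it expected the barrier to be set against the easing, and it fixed its value accordingly. The forecaster judged the two sides to be close in energy, and it thought the bonding changes formally symmetric. The transition state was therefore expected to be central. Both partial bonds should then be stretched to like distances. The forecaster thought the breaking bond would be a little shorter than the forming one, because it assumed that C5 approaches the amino-bearing carbon from farther out.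

Geometry is the first thing to set beside this reasoning. At the saddle point the calculation gives 1.97 Å for C5-C1 and 1.96 Å for C4-C5 at the transition state. For what follows on bonding, the bond orders are of Wiberg's kind, in the IAO basis and the charges are IAO charges, at B3LYP-D3(BJ)/def2-SVP on the data set's geometries. The calculation gives C5-C1 with a bond order of 0.42 at the transition state and C4-C5 with a bond order of 0.44. On the share of change in each: C5-C1 has made 45% of its change in bond order, and C4-C5 has made 55% of its change in bond order. For the pair, the two forming and breaking bonds have made 50% of their change in bond order on average. The two bonds of the frame appear as C4-C8 with a bond order of 1.17 and C8-C1 with a bond order of 1.14. The charges that the calculation assigns are C5 with a charge of 0.50 e, C4 with a charge of -0.40 e and C1 with a charge of -0.14 e.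

The question of height needs a convention: barriers are counted from the reactant as the data set optimised it on its own; unless something else is named they are given in electronic energy, in the gas phase, at B3LYP-D3/TZVP. The saddle point and the energies, at B3LYP-D3/TZVP, come from the RGD1 data set, which assigned the saddle point to this reaction with a trained classifier and reports no path followed from it at a DFT level; ours, on the data set's geometries, are the bond orders and charges, at B3LYP-D3(BJ)/def2-SVP. The calculation gives a barrier of 75.1 kcal/mol in electronic energy at B3LYP-D3/TZVP in the gas phase (above the reactant as the data set optimised it on its own). For the two sides it gives a reaction energy of 2.8 kcal/mol in electronic energy at B3LYP-D3/TZVP in the gas phase (between the molecules of the two sides, each as the data set optimised it on its own). The way back has a reverse barrier of 72.3 kcal/mol in electronic energy at B3LYP-D3/TZVP in the gas phase (above the product as the data set optimised it on its own).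

The verdicts can now be taken item by item. On the height: the blind forecast of 55.0 kcal/mol for the barrier in electronic energy at B3LYP-D3/TZVP in the gas phase (above the reactant as the data set optimised it on its own) lies 20.1 kcal/mol under the calculated value. On the character of the saddle point: the blind forecast that the transition state would be central holds: this is a central transition state. On the forming bond: the blind forecast of 2.20 Å for C5-C1 at the transition state is 0.23 Å longer than the calculated value. On the breaking bond: the forecast of 2.10 Å for C4-C5 is 0.14 Å longer than the calculated value and counts as a hit.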